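`c1ccc(O/[CH:9]=[CH:2]/[CH2:4][O:8][C:7]#[N:6])cc1`

N6-C9 forms and O8-C4 breaks, and these are the two bonds made or lost outright in the step `c1ccc(O/[CH:9]=[CH:2]/[CH2:4][O:8][C:7]#[N:6])cc1>>c1ccc(O[C@H:9]([N:6]=[C:7]=[O:8])[CH:2]=[CH2:4])cc1`. The reactant, `N#COC/C=C/Oc1ccccc1`, labelled `c1ccc(O/[CH:9]=[CH:2]/[CH2:4][O:8][C:7]#[N:6])cc1`, is built on a chain of three carbons with an oxygen substituent on each end. C4 is a methylene carbon joined to O8, and O8 carries the cyano group, in which C7 is triple-bonded to N6. C2 and C9 are the two alkene carbons, each with one hydrogen, and their double bond is drawn (E). C9 carries the phenoxy group through its oxygen, and the phenyl ring has no further substituent. Read along the connections, the atoms N6, C7, O8, C4, C2 and C9 make an open chain of six atoms, and at the transition state the reacting atoms form a ring of six atoms. The other bonds of that chain change in the same step. C7-O8 rises to a double bond, and N6-C7 drops to a double bond. C4-C2 rises to a double bond, and C2-C9 drops to a single bond.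

The product is `C=C[C@@H](N=C=O)Oc1ccccc1`, labelled `c1ccc(O[C@H:9]([N:6]=[C:7]=[O:8])[CH:2]=[CH2:4])cc1`. The three atoms of the former cyanate end now stand on C9 through nitrogen, as a cumulated chain in which N6 is doubly bonded to C7 and C7 is doubly bonded to O8. The phenoxy group stays on C9, which also keeps its hydrogen. C9 now bears four different groups and is a stereocentre, drawn as one configuration. C2 and C4 make up a vinyl group on C9, with C4 as its methylene end.

As drawn, this reaction is a [3,3]-sigmatropic rearrangement of an allylic cyanate or thiocyanate to an isocyanate or isothiocyanate; a card of that class is counted over 46 such reactions that we have computed ourselves, each with a path that joins its two ends; all of them vary in the (E) group on the end carbon of the allyl part of the cyanate. The level is ωB97M-V/def2-TZVP//B3LYP-D3(BJ)/def2-SVP in the gas phase, the energies are electronic, and a barrier counts from the minimum at the reactant end of the path. The card's barriers have a median of 18.0 kcal/mol; eight of ten lie between 13.1 kcal/mol and 19.0 kcal/mol. How far such an estimate carries, the members show: left out in turn and given the median of the others, they are missed by 1.6 kcal/mol on the mean; for 76% of them the estimate lies within two kcal/mol. For this reaction the estimate, the median of the other members, is 18.0 kcal/mol. Computed for this reaction itself, the barrier is 13.2 kcal/mol. That lies at the lower edge of the span of the card's middle eight tenths. The estimate missed by 4.8 kcal/mol, too high; that is larger than the card's mean error of 1.6 kcal/mol. At the saddle point, N6-C9 measures 2.42 Å to 2.59 Å in eight of ten of the card's reactions, 2.49 Å by the card's estimate and 2.60 Å in the calculation; O8-C4 measures 2.03 Å to 2.10 Å in eight of ten of the card's reactions, 2.06 Å by the card's estimate and 2.10 Å in the calculation. By how far its bonds have changed, this is an early transition state.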